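`C[C:8]1=[C:4](C=O)[CH2:6][C:3](=O)[O:7][CH2:2]1>>C[C:8]([C:4](C=O)=[CH2:6])=[CH2:2].O=[C:3]=[O:7]`

`CC(=O)O[C:4]1=[C:8](C)[CH2:2][O:7][C:3](=O)[CH2:6]1>>CC(=O)O[C:4]([C:8](C)=[CH2:2])=[CH2:6].O=[C:3]=[O:7]`

Each of the two reactions drawn here, read from left to right, is a retro-hetero-Diels-Alder loss of carbon dioxide from a 3,6-dihydro-2-pyranone to a diene.

The formyl member carries a formyl group on C4, and the acetoxy member carries an acetoxy group, bound through oxygen, on that atom; everything else in the two drawings is alike. Each reactant is a cyclic ester, a six-membered ring running C8, C4, C6, C3, O7, C2 and back to C8. The ring holds a double bond between C4 and C8, a methyl group on C8, two methylene carbons, C6 and C2, and a carbonyl at C3.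

In both members two bonds break, C6-C3 and C2-O7, and no bond forms between atoms that were apart. C6-C4 rises to a double bond, C8-C2 rises to a double bond, C4-C8 drops to a single bond, and O7-C3 rises to a double bond. The changed group thus sits on an atom that loses no neighbour, next to C6, an end of a breaking bond.

The products are carbon dioxide, made of C3, O7 and the carbonyl oxygen, and an open-chain diene built on C6, C4, C8 and C2, with the formyl or acetoxy group still on C4.

The kind of energy and the medium stay the same throughout: electronic energy, in the gas phase; either member's barrier starts from the reactant at its lowest located minimum; the energies at both levels rest on the geometries optimised at B3LYP-D3(BJ)/def2-SVP; which barrier is the lower is said only for gaps over 1.0 kcal/mol.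

The barriers at B3LYP/def2-SVP are 45.7 kcal/mol for the formyl member and 40.0 kcal/mol for the acetoxy member; the gap is 5.7 kcal/mol, and the lower barrier is the acetoxy member's.

For the formyl member the barrier at B3LYP-D3(BJ)/def2-SVP is 44.8 kcal/mol, for the acetoxy member it is 39.4 kcal/mol: the acetoxy member has the lower barrier, by 5.4 kcal/mol.

With the change of level the formyl member's barrier moves by -0.9 kcal/mol and the acetoxy member's by -0.6 kcal/mol; the acetoxy member's barrier less the formyl member's makes a gap of -5.7 kcal/mol before the change and of -5.4 kcal/mol after, a move of 0.3 kcal/mol.

Among 387 counted pairs that 306 reactions of the class form, a single barrier moves by a median of 0.9 kcal/mol, the gap of a pair by a median of 0.4 kcal/mol, signs left aside; eight of ten gaps stay within 1.0 kcal/mol; of the 253 pairs whose gap is called at B3LYP/def2-SVP, the order at B3LYP-D3(BJ)/def2-SVP is the same in 236, the reverse in none and too close to call in 17; this pair is among those counted.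

With a further pair of the class in view, carry the gap over from B3LYP/def2-SVP to B3LYP-D3(BJ)/def2-SVP unchanged and allow 1.0 kcal/mol, which covers eight cases of ten; a barrier by itself moves by 0.9 kcal/mol in the median, at least twice as far as a gap (0.4 kcal/mol); none of these numbers says how accurate either level is.

The gap of this pair moves by 0.3 kcal/mol, which lies within the 1.0 kcal/mol that covers eight cases of ten; the pair's order holds: the acetoxy member has the lower barrier at B3LYP/def2-SVP and at B3LYP-D3(BJ)/def2-SVP.

How often such an estimate holds was counted on some computed cases of the class; for further cases it may hold less often.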